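What could the forecaster see, and what was hidden from it? It had the drawn structures, the list of bonds that change, the method and the question put to it. No calculated number was before it.

What do the structures show to anyone? Partner A is `C[C:1]1=[CH:8]C[CH:9]=[CH:7]1`, which bears C1, C7, C8 and C9, and partner B is `[CH2:4]=[CH:2]C(=O)OC`, which bears C2 and C4. The whole change reads `C[C:1]1=[CH:8]C[CH:9]=[CH:7]1.COC(=O)[CH:2]=[CH2:4]>>COC(=O)[C@@H:2]1[C@@H:9]2C[C@@H:8]([C:1](C)=[CH:7]2)[CH2:4]1`. Partner A is a five-membered ring with two double bonds and a methyl group on C1. Partner B has an ester group on C2 and a bare methylene end at C4. C8-C4 forms and C9-C2 forms. C8-C1 drops to a single bond, C7-C9 drops to a single bond and C4-C2 drops to a single bond, while C1-C7 rises to a double bond. The reacting atoms make a ring of six at the saddle point, in the exo shape with the s-cis ester.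

How did the forecaster come to a height for the barrier? The forecaster reasoned that the five-membered ring already fixes the two double bonds in the reactive arrangement, so that it expected no price for turning them into place. It thought that the ester group would pull electron density from C2 and C4 and bring down the empty orbital that takes up electrons. The forecaster argued that the methyl group on C1 should push up the filled orbital of the ring and thereby ease the climb somewhat. It reasoned that the exo arrangement should cost a little against the alternative, and it assumed that the s-cis ester would cost nothing extra. The forecaster concluded that the dispersion correction would favour a compact saddle point.

What did it think of the two new bonds? The forecaster expected them to be unequal. It mistakenly took C2 to carry the greater share of the accepting character, which in an acrylate lies on the methylene end, C4, and it reasoned from that premise that C9-C2 should be the longer contact. The forecaster thought that C8-C4 would be the shorter one, and that the methyl group next to C8 should keep it from tightening further. It judged that both contacts would be much longer than finished bonds, and it pictured a ring scarcely bent out of shape. From that the forecaster inferred an early saddle point.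

How long is the contact at the methylene end? The optimised saddle point has a C8-C4 distance of 2.08 Å at the transition state, and it carries a single imaginary frequency of 438i cm-1. The blind forecast of 2.15 Å for C8-C4 at the transition state is 0.07 Å longer than the calculated value and counts as a hit.

And the contact at the carbon that bears the ester group? Here the geometry shows a C9-C2 distance of 2.43 Å. For this second length, the forecast of 2.32 Å for C9-C2 is 0.11 Å shorter than the calculated value and counts as a hit.

How high is the climb? A convention comes in at this point: energies are given in electronic energy at B3LYP-D3(BJ)/def2-TZVP//B3LYP-D3(BJ)/def2-SVP in the gas phase, unless something else is named, and a barrier is counted from the separated molecules. With the basis set of the geometry, the calculation finds a barrier of 6.4 kcal/mol in electronic energy above the separated molecules at B3LYP-D3(BJ)/def2-SVP in the gas phase. The split of that number into its parts is this: the 16.3 kcal/mol of electronic energy to distort partner A, the 9.3 kcal/mol of electronic energy to distort partner B and the electronic interaction energy of -19.2 kcal/mol between them add up to the barrier of 6.4 kcal/mol in electronic energy above the separated molecules at B3LYP-D3(BJ)/def2-SVP in the gas phase. The refined energy comes out as a barrier of 10.6 kcal/mol in electronic energy above the separated molecules at B3LYP-D3(BJ)/def2-TZVP//B3LYP-D3(BJ)/def2-SVP in the gas phase. Set against this number, the blind forecast of 13.5 kcal/mol for the barrier in electronic energy above the separated molecules at B3LYP-D3(BJ)/def2-TZVP//B3LYP-D3(BJ)/def2-SVP in the gas phase lies 2.9 kcal/mol over the calculated value.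

How far have the bonds come at the saddle point? One more convention is needed: bond orders are Wiberg bond orders in the IAO basis and charges are IAO charges, at B3LYP-D3(BJ)/def2-SVP. Of the two new bonds, C8-C4 stands at 46% of its change in bond order at the transition state, and C9-C2 stands at 28% of its change in bond order. Over the pair, the two forming bonds have made 37% of their change in bond order on average. On where the saddle point lies along the path, the blind forecast that the transition state would be early holds: this is an early transition state.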